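`c1ccc([N+:1](=[CH2:9])[O-:8])cc1.N#CC[C:7]#[CH:5]>>N#CC[C:7]1=[CH:5][O:8][N:1](c2ccccc2)[CH2:9]1`

`c1ccc([N+:1](=[CH2:9])[O-:8])cc1.FC(F)[C:7]#[CH:5]>>FC(F)[C:7]1=[CH:5][O:8][N:1](c2ccccc2)[CH2:9]1`

The two reactions shown share their class: either one, taken from left to right as drawn, is a 1,3-dipolar cycloaddition of a nitrone to an alkyne.

Single change between the two: the group on C7, cyanomethyl in the cyanomethyl member, difluoromethyl in the difluoromethyl member. Left-hand side, both members: two separate molecules. One is the nitrone, with a methylene end C9 double-bonded to a positively charged N1, which also carries a phenyl ring and the negatively charged O8. The other is the terminal alkyne, with C7 triple-bonded to C5, and C5 bearing a hydrogen. Right-hand side: a single neutral molecule with a five-membered ring, running N1, C9, C7, C5, O8 and back to N1. Two bonds form, C9-C7 and O8-C5. The C9-N1 double bond drops to a single bond; the C7-C5 triple bond is a double bond in the product. The formal charges on N1 and O8 are gone. Now the group's place. It sits directly on C7, an atom whose bonds change. On the left C7 is the inner alkyne carbon; on the right it is a ring carbon, bonded to C9 and double-bonded to C5. In the cyanomethyl member a methylene carbon stands between C7 and the cyano group; in the difluoromethyl member the carbon on C7 bears both fluorines.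

Reaction energies are ranked with their signs, the more negative being the lower, and not ranked at 1.0 kcal/mol or less apart; the four numbers rest on the structures optimised in the gas phase; the level B3LYP-D3(BJ)/def2-SVP and electronic energy are common to the four reaction energies; for both members the reaction energy is taken between the separate, relaxed molecules of the two sides, right-hand side less left-hand side. In the gas phase the cyanomethyl member shows a reaction energy of -56.8 kcal/mol, the difluoromethyl member one of -60.4 kcal/mol; the difluoromethyl member's reaction energy is the lower of the two, by 3.6 kcal/mol. In a conductor-like polarizable continuum model of toluene the reaction energy of the cyanomethyl member is -54.2 kcal/mol and that of the difluoromethyl member -58.3 kcal/mol; the two differ by 4.1 kcal/mol, with the difluoromethyl member the lower. The difference, the difluoromethyl member's reaction energy less the cyanomethyl member's, is itself a reaction energy: that of a formal exchange, the difluoromethyl member's reaction run forwards and the cyanomethyl member's run backwards. As the medium changes, the cyanomethyl member's reaction energy shifts by +2.6 kcal/mol, the difluoromethyl member's by +2.1 kcal/mol; the difference between the two changes by 0.5 kcal/mol, from -3.6 kcal/mol to -4.1 kcal/mol. In this class, where 301 pairs of 307 reactions are counted, the median shift of a reaction energy is 2.9 kcal/mol in size, the median change of a difference 0.2 kcal/mol; eight in ten differences change by 0.5 kcal/mol or less; a lower member can be named in the gas phase in 193 pairs: in the conductor-like model of toluene the same member is lower in 183, the other in none, and the call is too close in 10; that count includes this pair. For a pair of the class that was not counted, the difference in the gas phase is kept as the estimate in the conductor-like model of toluene, with 0.5 kcal/mol either way covering eight cases out of ten; the ranking is kept in 183 of 193 ranked pairs; single reaction energies are shifted at least twice as much, 2.9 kcal/mol against 0.2 kcal/mol in the median; the counts compare one setting with the other and give no verdict on the continuum model. The rule, applied to this pair, misses by 0.5 kcal/mol, within the 0.5 kcal/mol allowed; in the gas phase as in the conductor-like model of toluene, the lower reaction energy belongs to the difluoromethyl member.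

How often such an estimate holds was counted on some computed cases of the class; for further cases it may hold less often.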